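The bonds to be made and broken in `CN1[CH2:5][CH:1]=[C:2](O[Si](C)(C)C)[CH2:3]1>>Cn1[cH:5][cH:1][c:2](O[Si](C)(C)C)[cH:3]1.[H][H]` are these: H5-H3 forms, while H5-C5 and C3-H3 break.

Where do the two hydrogens start? The ring of `CN1[CH2:5][CH:1]=[C:2](O[Si](C)(C)C)[CH2:3]1` has five atoms: the nitrogen, C5, C1, C2 and C3. C5 and C3 are its two methylene carbons, each bonded to the nitrogen, and H5 is bonded to C5 while H3 is bonded to C3. Between C5 and C3 stands the nitrogen on one way round the ring, and C1 and C2 stand on the other.

In what form do the hydrogens leave? H5 and H3 end up bonded to each other, as the molecule `[H][H]`, and that is all that leaves the ring.

What happens to the carbon skeleton? In the reactant the ring's one double bond is C1-C2, and C2 carries a trimethylsilyloxy group. With H5 and H3 gone, C5 and C3 each have three neighbours in place of four. C5-C1 rises to a double bond, C2-C3 rises to a double bond, and C1-C2 drops to a single bond. The result is `Cn1ccc(O[Si](C)(C)C)c1`, a pyrrole with the same five ring atoms.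

What stays untouched? No bond to the nitrogen is made or broken, so the methyl group stays on it, and the trimethylsilyloxy group stays on C2 through the whole step.

How are the two ends connected? A single saddle point joins `CN1CC=C(O[Si](C)(C)C)C1` to the two products, and the hydrogen molecule is assembled there from atoms on two different carbons.

How high is that saddle point, and how far does its height differ from one setting to the next? Energies are electronic, at B3LYP-D3(BJ)/def2-SVP; the barrier is counted from the minimum at the reactant end of the path; each number in a solvent rests on single points at the gas-phase geometries and is set against the gas phase; 0.5 kcal/mol or less counts as about the same. For the loss of H5 and H3 the calculation arrives at a barrier of 47.5 kcal/mol in the gas phase.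

For acetonitrile, the conductor-like model lowers the barrier by 1.4 kcal/mol; SMD lowers it by 1.3 kcal/mol. For toluene, the conductor-like model lowers the barrier by 0.8 kcal/mol; SMD lowers it by 0.4 kcal/mol: the second counts as about the same as in the gas phase. Acetonitrile leaves the barrier 0.6 kcal/mol below where toluene leaves it, both in the conductor-like model.

By charge is meant the IAO charge. The named atoms are C5, C1, C2, C3, H5 and H3 as drawn: H5-C5 and C3-H3 break, H5-H3 forms, C5-C1 and C2-C3 rise to double bonds, and C1-C2 drops to a single bond. The named atoms bear 0.22 e less charge, whatever its sign, at the transition state than at the reactant end of the path. Take 100 steps computed alike whose named atoms bear over 0.10 e less charge, signs aside, at the transition state: acetonitrile in the conductor-like model lowers the barrier in 31 of them, leaves it about the same in 36 and raises it in 33; this step is among the 31 with the lower barrier; in SMD acetonitrile lowers this step's barrier.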